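Start with what the drawings show. The three-atom partner `[CH:1]#[N+:7][CH2-:4]` has a terminal carbon C1 that carries one hydrogen and is triply bonded to the positively charged N7. On the other side of N7 sits C4, a methylene end with the formal negative charge. The two-atom partner `C[C:6]1=[CH:8]C1` is a three-membered ring with a double bond inside it. Of the two alkene carbons, C6 carries a methyl group and C8 carries a hydrogen, and both are tied to the same ring methylene.

In the product `C[C@@:6]12C[C@@H:8]1[CH:1]=[N:7][CH2:4]2` the hydrogen-bearing ends have met and the methylene end has gone to the methyl-bearing carbon. C1-C8 forms, and C4-C6 forms. C1-N7 drops from a triple to a double bond, while C8-C6 drops to a single bond and stays as the edge shared by the two rings. The new ring in the product has five members, fused to the three-membered ring that was there from the start, and C6 ends up with four carbon neighbours. The whole change reads `[CH:1]#[N+:7][CH2-:4].C[C:6]1=[CH:8]C1>>C[C@@:6]12C[C@@H:8]1[CH:1]=[N:7][CH2:4]2`.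

Whoever wants to use a barrier for this step has to ask where the number comes from. The saddle point and the minima on both sides were optimised at B3LYP-D3(BJ)/def2-SVP, and every other level named below is a single point on those structures. A word on bookkeeping comes before any energy: unless something else is named, an energy here is an electronic energy at B3LYP-D3(BJ)/def2-SVP in the gas phase, and a barrier is counted from the separated molecules.

How high is the climb from the two separate molecules to the saddle point, and what do the other levels make of it? How much energy is set free once both bonds are closed?

For the climb, the barrier in electronic energy above the separated molecules in the gas phase, always with the saddle point and the minima on both sides as optimised at B3LYP-D3(BJ)/def2-SVP, comes to 2.9 kcal/mol at B3LYP-D3(BJ)/def2-SVP, 7.8 kcal/mol at B3LYP/6-31G(d), 3.0 kcal/mol at M06-2X/6-31G(d) and 6.5 kcal/mol at ωB97X-D/def2-TZVP.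

The reaction energies are a separate matter. The geometry's own level yields a -94.1 kcal/mol reaction energy in electronic energy between the separate, relaxed molecules of the two sides at B3LYP-D3(BJ)/def2-SVP in the gas phase. The next level returns a -91.6 kcal/mol reaction energy in electronic energy between the separate, relaxed molecules of the two sides at B3LYP/6-31G(d)//B3LYP-D3(BJ)/def2-SVP in the gas phase. Then comes a -103.4 kcal/mol reaction energy in electronic energy between the separate, relaxed molecules of the two sides at M06-2X/6-31G(d)//B3LYP-D3(BJ)/def2-SVP in the gas phase. The series closes with a -99.0 kcal/mol reaction energy in electronic energy between the separate, relaxed molecules of the two sides at ωB97X-D/def2-TZVP//B3LYP-D3(BJ)/def2-SVP in the gas phase.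

What remains is the distance of each barrier from that of the geometry's own level, in the same order of levels. To begin, going from B3LYP-D3(BJ)/def2-SVP to B3LYP/6-31G(d)//B3LYP-D3(BJ)/def2-SVP, in electronic energy in the gas phase, raises the barrier, counted from the separated molecules, by 4.9 kcal/mol. Next, going from B3LYP-D3(BJ)/def2-SVP to M06-2X/6-31G(d)//B3LYP-D3(BJ)/def2-SVP, in electronic energy in the gas phase, moves the barrier, counted from the separated molecules, by 0.2 kcal/mol, which counts as about the same. Finally, going from B3LYP-D3(BJ)/def2-SVP to ωB97X-D/def2-TZVP//B3LYP-D3(BJ)/def2-SVP, in electronic energy in the gas phase, raises the barrier, counted from the separated molecules, by 3.6 kcal/mol.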